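`C[N:4]1[C:8](=[O:7])[C:6](=O)[C:5](Cl)=[C:3]1c1c(F)c(F)c(F)c(F)c1F>>C/[N:4]=[C:3](\c1c(F)c(F)c(F)c(F)c1F)[C:5](Cl)=[C:6]=O.[C-:8]#[O+:7]`

`C[N:4]1[C:8](=[O:7])[C:6](=O)[C:5](Cl)=[C:3]1c1ccc(Cl)cc1>>C/[N:4]=[C:3](\c1ccc(Cl)cc1)[C:5](Cl)=[C:6]=O.[C-:8]#[O+:7]`

One class holds both reactions shown: taken from left to right as drawn, either one is a loss of carbon monoxide from a pyrrole-2,3-dione to an imidoylketene.

Note to self, same in both reactions: the left-hand side is one molecule, a five-membered ring running N4, C8, C6, C5, C3 and back to N4, and the right-hand side is two molecules, an open-chain imidoylketene and carbon monoxide. On the left, N4 carries a methyl group, C8 and C6 are carbonyl carbons, C8 being the one with O7, and C5 carries a chlorine and is double-bonded to C3. Two bonds break, N4-C8 and C8-C6, and these are the two ring bonds of C8. On the right the ring is gone, and C8 and O7 make up a molecule of their own, drawn with a triple bond, a formal minus charge on C8 and a formal plus charge on O7. The right-hand side joins no two atoms that are unbonded on the left. Its new multiple bonds are these: N4-C3 rises to a double bond, C6-C5 rises to a double bond, and C5-C3 drops to a single bond.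

The one group changed is the aryl group on C3: pentafluorophenyl in the pentafluorophenyl member, 4-chlorophenyl in the 4-chlorophenyl member. On both sides it stands on C3, an atom whose bonds to N4 and C5 change, and next to N4, an end of the broken N4-C8 bond. C8 and C6 are further off. On the right the group belongs to the imidoylketene, and C8 stands in the carbon monoxide.

Which member has the lower, that is the more negative, reaction energy is said only for differences above 1.0 kcal/mol; the structures of reactants and products were optimised once, in the gas phase, and both media use them; the level B3LYP-D3(BJ)/def2-SVP and electronic energy are common to the four reaction energies; right-hand side less left-hand side, taken between the separate, relaxed molecules of the two sides: that is either member's reaction energy.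

For the reaction energy in the gas phase the calculation returns 43.8 kcal/mol for the pentafluorophenyl member and 46.7 kcal/mol for the 4-chlorophenyl member; the difference comes to 2.9 kcal/mol, and the lower value belongs to the pentafluorophenyl member.

The pentafluorophenyl member's reaction energy in a conductor-like polarizable continuum model of toluene amounts to 46.1 kcal/mol, the 4-chlorophenyl member's to 49.3 kcal/mol, so that the pentafluorophenyl member lies 3.2 kcal/mol lower.

Run the 4-chlorophenyl member's reaction forwards and the pentafluorophenyl member's backwards, on paper: the energy of that exchange is the 4-chlorophenyl member's reaction energy less the pentafluorophenyl member's.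

The shifts from the gas phase to the conductor-like model of toluene are +2.3 kcal/mol (the pentafluorophenyl member) and +2.6 kcal/mol (the 4-chlorophenyl member); that takes the difference from +2.9 kcal/mol to +3.2 kcal/mol: a change of 0.3 kcal/mol.

From 139 reactions of this class 202 pairs were formed and counted: signs aside, the median is 2.3 kcal/mol for a reaction energy's shift and 0.4 kcal/mol for a difference's change, and 0.8 kcal/mol bounds the change in eight pairs out of ten; a lower member can be named in the gas phase in 150 pairs: in the conductor-like model of toluene the same member is lower in 139, the other in none, and the call is too close in 11; this pair was itself counted.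

For one more pair from the class, take the difference in the conductor-like model of toluene to be its value in the gas phase: within 0.8 kcal/mol of that value eight times out of ten; the lower member stays the lower in 139 of 150 pairs that can be ranked; one reaction energy alone shifts by 2.3 kcal/mol in the median, at least double the 0.4 kcal/mol of a difference; what is measured is the change of medium, not the error of the continuum model.

This pair's own difference changes by 0.3 kcal/mol between the two settings, within the rule's 0.8 kcal/mol; and the pentafluorophenyl member keeps the lower reaction energy from the gas phase to the conductor-like model of toluene.

How often such an estimate holds was counted on some computed cases of the class; for further cases it may hold less often.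

B3LYP-D3(BJ)/def2-SVP puts the gas-phase reaction energies too high: on the same geometries ωB97M-V/def2-TZVP gives +33.5 kcal/mol for the pentafluorophenyl member and +36.1 kcal/mol for the 4-chlorophenyl member.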